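Question: in `Fc1c(F)c(F)c([C:4]([CH:5]=[C:1]=[O:9])=[O:3])c(F)c1F.CO[C:2]#[CH:7]>>CO[c:2]1[o:3][c:4](-c2c(F)c(F)c(F)c(F)c2F)[cH:5][c:1](=[O:9])[cH:7]1`, which bonds are new on the product side, which are gone, and what margin does the class of this step call for on a further step?

Answer: C4 of `[O:9]=[C:1]=[CH:5][C:4](=[O:3])c1c(F)c(F)c(F)c(F)c1F` is a ketone carbon: it carries O3 and a pentafluorophenyl ring, and it is bonded to C5, a carbon with one hydrogen. C5 is bonded in turn to C1, the central carbon of the ketene, which carries O9 through a double bond. The other molecule, `[CH:7]#[C:2]OC`, is methoxyacetylene: C2 bears the methoxy group through its oxygen, and C7, at the other end of the triple bond, bears one hydrogen.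

As drawn, from left to right, this step is a [4+2] cycloaddition of an alpha-oxoketene with an alkyne to a 4H-pyran-4-one.

The product `CO[c:2]1[cH:7][c:1](=[O:9])[cH:5][c:4](-c2c(F)c(F)c(F)c(F)c2F)[o:3]1` is a single molecule built from these two, with a ring of six atoms: O3, C2, C7, C1, C5 and C4. Two bonds form. O3-C2 joins the ketone oxygen to the alkyne carbon with the methoxy group, and C1-C7 joins the ketene carbon to the alkyne carbon with the hydrogen. Of the bonds drawn on the reactant side, none is gone entirely; those that change do so in order. O3-C4 drops to a single bond, and O3 becomes the ring oxygen. C5-C1 also drops to a single bond, while C4-C5 rises to a double bond. C2-C7, a triple bond in the alkyne, drops to a double bond. C1 is the ketone carbon of the product ring, with O9 outside the ring.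

Electronic energies in the gas phase are used throughout; a reaction energy is the difference between the separate, relaxed molecules of the two sides; the geometries come from B3LYP-D3(BJ)/def2-SVP and stay the same at both levels. At B3LYP-D3(BJ)/def2-SVP this step's reaction energy is -75.9 kcal/mol; at ωB97M-V/def2-TZVP it is -71.3 kcal/mol; the shift is +4.6 kcal/mol. Among the 277 steps counted for this class, the same change of level shifts the reaction energy by +6.0 kcal/mol in the median, by +4.5 kcal/mol to +7.2 kcal/mol in eight of ten; this step, one of those counted, lies inside that span. With a further step of this class in hand, the class's rule gives that step's reaction energy at ωB97M-V/def2-TZVP as the one at B3LYP-D3(BJ)/def2-SVP plus 6.0 kcal/mol; 1.5 kcal/mol is the margin (how far that span reaches from its median); that margin is on the change of level alone. On this step: -75.9 kcal/mol plus 6.0 kcal/mol gives -69.9 kcal/mol; at ωB97M-V/def2-TZVP the calculation gives -71.3 kcal/mol; the two values lie 1.4 kcal/mol apart, inside the margin.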